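In `COC(=O)[C:7]#[N+:9][N-:2]C.C[C:8]#[C:1]c1ccco1>>COC(=O)[c:7]1[n:9][n:2](C)[c:1](-c2ccco2)[c:8]1C`, a methyl ester group sits on C7 and a methyl group on N2 of one reactant, while a methyl group sits on C8 and a furan ring on C1 of the other. The step drawn here, read from left to right, is a 1,3-dipolar cycloaddition of a nitrile imine to an alkyne.

What joins these atoms as drawn? In the nitrile imine, C7 is triple-bonded to N9, which carries the formal positive charge and no substituent. N9 is singly bonded to N2, which carries the formal negative charge. In the alkyne, a triple bond joins C8 and C1, and the furan ring is attached to C1 through the ring carbon next to its oxygen.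

Which bonds change? Two bonds form, C7-C8 and N2-C1, and each links one end of the nitrile imine to one end of the alkyne. C7-N9 and C8-C1, both triple bonds in the reactants as drawn, are ring bonds in the product.

What is new in the product? It is a neutral pyrazole with the ring C7, N9, N2, C1, C8. In this ring, C7 bears the ester group, N2 its methyl group, C1 the furan ring and C8 its methyl group, and N9 bears no substituent.

Both barriers are electronic energies in the gas phase, counted from the separated molecules, on geometries from B3LYP-D3(BJ)/def2-SVP. This step's barrier reads 4.8 kcal/mol at B3LYP-D3(BJ)/def2-SVP and 7.9 kcal/mol at B3LYP-D3(BJ)/def2-TZVP, a move by +3.1 kcal/mol. In its class, 112 steps computed alike, the same change comes to +2.5 kcal/mol in the median and to between +2.0 kcal/mol and +3.6 kcal/mol in eight of ten: this step lies inside that span. For a next step of this class computed alike, add the class's median to its barrier at B3LYP-D3(BJ)/def2-SVP and allow 1.1 kcal/mol either way for the barrier at B3LYP-D3(BJ)/def2-TZVP: in the class itself that held for eight of ten or more of the steps. 3.1 kcal/mol is this step's miss with nothing added, 0.6 kcal/mol its miss with the median added (4.8 kcal/mol gives 7.3 kcal/mol, against 7.9 kcal/mol at B3LYP-D3(BJ)/def2-TZVP); the second is within the allowance. This step does not belong to the 112 steps counted.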